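Groups on the reacting atoms, as drawn: `COC[CH2:1][OH:5].C/[N:4]=[CH:3]/CCC#N>>COC[CH:1]=[O:5].C[NH:4][CH2:3]CCC#N`. On the left, C1 is a carbon carrying O5 with its hydrogen H5, and it also carries H1. Next to C1 stands a methylene bearing the methoxy group. In the imine, N4 carries a methyl group, and C3 carries one chain of two methylenes that ends in the cyano group. The methoxy and cyano groups are drawn alike on both sides. Across the arrow, H1-C1 breaks and O5-H5 breaks. H1-C3 forms and H5-N4 forms. C1-O5 rises to a double bond, giving the aldehyde end of `COCC=O`. C3-N4 drops to a single bond, giving the amine `CNCCCC#N`.

As drawn, from left to right, this step is an uncatalysed transfer of two hydrogens from an alcohol to an imine.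

Note for later: the saddle point and the minima on both sides were optimised at B3LYP-D3(BJ)/def2-SVP, and each other level here is a single point on those structures. Open questions: how high does the saddle point stand above the two separated molecules, what is the energy balance between the two sides, and how far do these numbers differ from level to level?

what follows is electronic energy at B3LYP-D3(BJ)/def2-SVP in the gas phase, with each barrier counted from the separated molecules, wherever nothing else is named.

The geometry's own level comes first. Getting the two molecules to the saddle point costs a 19.7 kcal/mol barrier above the separated molecules, in electronic energy at B3LYP-D3(BJ)/def2-SVP in the gas phase. Across the arrow, the balance is a reaction energy that comes to -1.6 kcal/mol between the separate, relaxed molecules of the two sides, in electronic energy at B3LYP-D3(BJ)/def2-SVP in the gas phase.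

Now the single points, one basis set after the other, beginning with M06-2X/6-31G(d). What does the saddle point cost here? The calculation has a 28.2 kcal/mol barrier above the separated molecules, in electronic energy at M06-2X/6-31G(d)//B3LYP-D3(BJ)/def2-SVP in the gas phase. For the two sides there is a reaction energy that comes to -1.1 kcal/mol between the separate, relaxed molecules of the two sides, in electronic energy at M06-2X/6-31G(d)//B3LYP-D3(BJ)/def2-SVP in the gas phase. Against the geometry's own level, the shift is plain: going from B3LYP-D3(BJ)/def2-SVP to M06-2X/6-31G(d)//B3LYP-D3(BJ)/def2-SVP, in electronic energy in the gas phase, raises the barrier, counted from the separated molecules, by 8.5 kcal/mol.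

Then M06-2X/6-311+G(d,p), the other basis set. Does the reaction energy keep its sign, and where does the saddle point stand? The saddle point comes out with a 31.0 kcal/mol barrier above the separated molecules, in electronic energy at M06-2X/6-311+G(d,p)//B3LYP-D3(BJ)/def2-SVP in the gas phase. The two sides are separated by a reaction energy that comes to 0.9 kcal/mol between the separate, relaxed molecules of the two sides, in electronic energy at M06-2X/6-311+G(d,p)//B3LYP-D3(BJ)/def2-SVP in the gas phase. The last entry for these notes is the shift for this pair of levels: going from B3LYP-D3(BJ)/def2-SVP to M06-2X/6-311+G(d,p)//B3LYP-D3(BJ)/def2-SVP, in electronic energy in the gas phase, raises the barrier, counted from the separated molecules, by 11.3 kcal/mol.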